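For the step `N#C[C:4]1(C#N)[CH2:7][N:3]1c1ccc(F)cc1>>N#C[C-:4](C#N)[N+:3](c1ccc(F)cc1)=[CH2:7]`, in which C4-C7 has to break and N3-C7 rises to a double bond, how high is the barrier, and how far does it depend on the calculation?

The step drawn here, read from left to right, is a ring opening of an aziridine to an azomethine ylide.

The reactant is one neutral molecule built on a three-membered ring of N3, C4 and C7. N3 is the ring nitrogen. It has three single bonds: one to C4, one to C7 and one to a benzene ring outside the three-membered ring. That benzene ring carries a fluorine atom para to N3, which makes the substituent on nitrogen a para-fluorophenyl group. C4 is a quaternary ring carbon with four single bonds: one to N3, one to C7 and one to each of two cyano groups. It bears no hydrogen. C7 is the ring methylene, bonded to N3 and C4 and bearing two hydrogens.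

One bond is lost in this step, the ring bond C4-C7, and the drawing shows no bond between atoms that were unbonded in the reactant. The ring is gone in the product, which is an open chain of C7, N3 and C4. The new feature is the double bond N3-C7, with C7 as a methylene end. N3 now bears a formal positive charge, and C4, which keeps its bond to N3 and both cyano groups, bears a formal negative charge. The two formal charges cancel, and the product is a neutral isomer of the reactant. The para-fluorophenyl group and the two cyano groups are drawn unchanged on both sides.

Gas phase, electronic energies, barriers from the reactant at its lowest located minimum; the geometries come from B3LYP-D3(BJ)/def2-SVP.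

This step's barrier reads 24.4 kcal/mol at B3LYP-D3(BJ)/def2-SVP and 32.5 kcal/mol at ωB97M-V/def2-TZVP, a move by +8.1 kcal/mol.

For that change the class's median is +8.1 kcal/mol over 57 steps computed alike; eight of ten lie between +7.3 kcal/mol and +8.3 kcal/mol; this step lies inside that span.

In eight of ten or more of these steps the class's median, added to the barrier at B3LYP-D3(BJ)/def2-SVP, gave the barrier at ωB97M-V/def2-TZVP to within 0.8 kcal/mol: on a next step of the class computed alike allow for that much.

Tried on this step: 32.5 kcal/mol expected, 32.5 kcal/mol found at ωB97M-V/def2-TZVP: off by 0.0 kcal/mol, inside the allowance.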